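You start with what the drawing gives you, the groups on and next to the reacting atoms, in this step: `CC(=O)[N-:5][N+:7](C)=[CH2:6].COC(=O)O[CH:4]=[CH2:2]>>COC(=O)O[C@H:4]1[N:5](C(C)=O)[N:7](C)[CH2:6][CH2:2]1`. The step drawn here, read from left to right, is a 1,3-dipolar cycloaddition of an azomethine imine to an alkene. What does the azomethine imine carry? Its chain runs C6, N7, N5. C6 is a methylene end, double-bonded to N7. N7 carries a methyl group and the formal positive charge, and N5 carries an acetyl group and the formal negative charge. And the alkene? C2 is a methylene end, double-bonded to C4, and C4 carries one hydrogen and the methoxycarbonyloxy group, attached through oxygen. Which bonds change? Two bonds form: C6-C2 joins the two methylene ends, and N5-C4 joins the acetyl-bearing nitrogen to the oxygen-bearing carbon. C6-N7 drops to a single bond, and C2-C4 drops to a single bond. What is new in the product? You now have a five-membered ring of C4, N5, N7, C6 and C2, both formal charges are gone, and C4, bearing N5, is drawn as a stereocentre.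

One level throughout, B3LYP-D3(BJ)/def2-SVP, gas phase, geometries and harmonic frequencies included; in this class two molecules meet at the saddle point; each barrier is taken from the separated molecules. The energy that vibrations keep at absolute zero, the zero-point energy, differs between starting point and saddle point: that difference is added to the electronic barrier. +1.7 kcal/mol: that is the correction of this step, whose barrier is 5.9 kcal/mol in electronic energy and 7.6 kcal/mol with zero-point energy. +1.5 kcal/mol is the median correction over 101 of the class's steps, and +1.2 kcal/mol to +1.7 kcal/mol holds four in five of them; the step told here lies at the upper end of that range. On a further step of the class add 1.5 kcal/mol to the electronic barrier and keep a margin of 0.3 kcal/mol: that held in at least four of five counted steps. Checked on this step itself: 7.4 kcal/mol from the rule, 7.6 kcal/mol from the calculation, a distance of 0.2 kcal/mol, inside the margin. This step's numbers are for its endo transition state. B3LYP-D3(BJ)/def2-SVP puts this step's electronic barrier too low: on the same geometries ωB97M-V/def2-TZVP gives 14.4 kcal/mol.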